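`CC(=O)/[CH:6]=[N+:5](/C)[O-:7].C[C:9](C)=[CH:2]OC(F)(F)F`

An acetyl group sits on C6 of the nitrone `CC(=O)/[CH:6]=[N+:5](/C)[O-:7]`, next to the positive nitrogen N5, which bears a methyl group and is joined to the negative oxygen O7. Its partner is an alkene, here `C[C:9](C)=[CH:2]OC(F)(F)F`, whose C9 bears two methyl groups and whose C2 bears one hydrogen and one further group. The reaction as drawn for this partner is `CC(=O)/[CH:6]=[N+:5](/C)[O-:7].C[C:9](C)=[CH:2]OC(F)(F)F>>CC(=O)[C@@H:6]1[N:5](C)[O:7][C@@H:2](OC(F)(F)F)[C:9]1(C)C`. Two bonds form, C6-C9 and O7-C2, and they close a ring of five atoms: C6, N5, O7, C2 and C9. C6-N5 drops to a single bond, and C9-C2 drops to a single bond.

What differs between the five members? The nitrone stays the same, and only the group on C2 changes, on the alkene carbon that takes up O7. Three kinds of attachment appear. In `C[C:9](C)=[CH:2]OC(F)(F)F` the trifluoromethoxy group meets C2 through oxygen, and in `C[C:9](C)=[CH:2][N+](=O)[O-]` the nitro group meets it through nitrogen. The other three attach through carbon. That carbon bears two fluorines in the difluoromethyl group of `C[C:9](C)=[CH:2]C(F)F` and three in the trifluoromethyl group of `C[C:9](C)=[CH:2]C(F)(F)F`. In the cyanomethyl group of `C[C:9](C)=[CH:2]CC#N` it is a methylene that separates C2 from the cyano group.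

What might these groups do to the barrier? From these structures the forecaster reasoned that a group able to stabilize negative charge on C2 by conjugation would give the lowest barrier, and it expected that of the nitro group. The forecaster judged that the trifluoromethoxy group should come next, with an oxygen lone pair that would keep the alkene reactive toward the nitrone. The cyanomethyl group was thought to act as an alkyl substituent with a remote pull, and the middle place was expected for it. The forecaster assumed that the difluoromethyl and trifluoromethyl groups would withdraw by induction alone and would take up room next to the forming bond at C2. The forecaster expected that the trifluoromethyl group would give the highest barrier of all as the stronger withdrawer. The difluoromethyl group would then stand just below it.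

How high are the barriers? The level is ωB97M-V/def2-TZVP//B3LYP-D3(BJ)/def2-SVP in the gas phase, the energies are given in electronic energy and a barrier is counted from the separated molecules, unless something else is named. The blind forecast that the barriers would rise in the order the nitro member, the trifluoromethoxy member, the cyanomethyl member, the difluoromethyl member and the trifluoromethyl member does not hold: in rising order of the barrier in electronic energy above the separated molecules at ωB97M-V/def2-TZVP//B3LYP-D3(BJ)/def2-SVP in the gas phase: the nitro member, 16.2 kcal/mol, and the difluoromethyl member, 16.5 kcal/mol, about the same; the cyanomethyl member, 17.7 kcal/mol, and the trifluoromethyl member, 17.8 kcal/mol, and the trifluoromethoxy member, 17.9 kcal/mol, about the same. Across the five members the calculation finds a range of 1.7 kcal/mol between the lowest and the highest value of the barrier in electronic energy above the separated molecules at ωB97M-V/def2-TZVP//B3LYP-D3(BJ)/def2-SVP in the gas phase in the series.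

Which other quantity might go along with these barriers? The reaction energy is the one to try here. In rising order of the reaction energy in electronic energy between the separate, relaxed molecules of the two sides at ωB97M-V/def2-TZVP//B3LYP-D3(BJ)/def2-SVP in the gas phase: the trifluoromethoxy member, -38.1 kcal/mol; the nitro member, -35.3 kcal/mol; the cyanomethyl member, -33.3 kcal/mol; the difluoromethyl member, -31.9 kcal/mol; the trifluoromethyl member, -30.3 kcal/mol. Does the reaction energy go along with the barrier here? Among the five members, in three of the six pairs that differ in both, the lower barrier in electronic energy above the separated molecules at ωB97M-V/def2-TZVP//B3LYP-D3(BJ)/def2-SVP in the gas phase goes with the lower reaction energy between the separate, relaxed molecules of the two sides, in the other three with the higher: the two do not go one way together.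

Bond orders come next. Bond orders are Wiberg bond orders in the IAO basis, at B3LYP-D3(BJ)/def2-SVP. How far has C6-C9 come at each transition state? In rising order of the share of its change in bond order that C6-C9 has made at the transition state: the trifluoromethoxy member, 39%, and the cyanomethyl member, 40%, and the difluoromethyl member, 43%, and the trifluoromethyl member, 44%, about the same; the nitro member, 51%. The second new bond can be read for a single member. O7-C2 stands at 38% of its change in bond order at the transition state of the trifluoromethoxy member. At the transition state of the trifluoromethoxy member, C6-C9 and O7-C2 are about equally far along, and the transition state of the trifluoromethoxy member is early. For two of the others, the transition state of the trifluoromethyl member is central, and the transition state of the nitro member is central.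

One quantity remains: the distance across each forming bond. The optimised structures have an O7-C2 distance of 1.99 Å at the transition state of the nitro member and an O7-C2 distance of 2.01 Å at the transition state of the trifluoromethoxy member. For the other forming bond, in rising order of the length of C6-C9 at the transition state: the nitro member, 2.08 Å; the trifluoromethyl member, 2.17 Å, and the difluoromethyl member, 2.18 Å, about the same; the cyanomethyl member, 2.22 Å, and the trifluoromethoxy member, 2.23 Å, about the same. And does the C6-C9 distance at the transition state go along with the barrier?

Among the five members, in every pair that differs in both, the lower barrier in electronic energy above the separated molecules at ωB97M-V/def2-TZVP//B3LYP-D3(BJ)/def2-SVP in the gas phase goes with the shorter C6-C9 distance at the transition state; in one further pair the barrier differs though that distance does not.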